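`CC(=O)Oc1cccc(-[c:8]2[n:3][s:4][c:7](=O)[o:2]2)c1`

A five-membered heterocycle stands on a benzene ring through its carbon C8, and the same benzene ring carries an acetoxy group meta to the heterocycle: `CC(=O)Oc1cccc(-[c:8]2[n:3][s:4][c:7](=O)[o:2]2)c1>>CC(=O)Oc1cccc([C:8]#[N+:3][S-:4])c1.O=[C:7]=[O:2]`. The step drawn here, read from left to right, is a loss of carbon dioxide from a 1,3,4-oxathiazol-2-one to a nitrile sulfide. Read around the ring of the reactant `CC(=O)Oc1cccc(-[c:8]2[n:3][s:4][c:7](=O)[o:2]2)c1`, the five atoms are C8, N3, S4, C7 and O2. C8 has three neighbours, N3, O2 and a carbon of the benzene ring, and it bears no hydrogen. N3 is bonded to C8 and S4 and carries no substituent outside the ring. S4 likewise has two ring neighbours, N3 and C7. C7 is a carbonyl carbon: besides S4 and O2 it holds an exocyclic oxygen by a double bond. O2 links C7 to C8. Two ring bonds break, C8-O2 and S4-C7. Cutting these two divides the ring into a two-atom fragment, C7 with O2, and a three-atom fragment, C8 with N3 and S4. No bond forms between atoms that are apart in the reactant, and no hydrogen atom moves. C7-O2 rises to a double bond, which leaves C7 bearing two doubly bonded oxygens in `O=C=O`. C8-N3 is drawn as a triple bond in `CC(=O)Oc1cccc([C:8]#[N+:3][S-:4])c1`, where C8 bears the benzene ring and a formally positive N3 carries a formally negative, terminal S4. The acetoxy group and the benzene ring are drawn alike on both sides. Both barriers are electronic energies in the gas phase, counted from the reactant at its lowest located minimum, on geometries from B3LYP-D3(BJ)/def2-SVP. At M06-2X/def2-TZVP this step's barrier is 40.5 kcal/mol, at ωB97M-V/def2-TZVP 41.6 kcal/mol: a move by +1.1 kcal/mol. For that change the class's median is +1.1 kcal/mol over 170 steps computed alike; eight of ten lie between +0.7 kcal/mol and +1.2 kcal/mol; this step lies inside that span. Add the class's median to a barrier at M06-2X/def2-TZVP: in eight of ten or more of these steps the sum lay within 0.4 kcal/mol of the barrier at ωB97M-V/def2-TZVP; on a next step of the class allow for as much. For this step too the sum came within the allowance: 41.6 kcal/mol, 0.0 kcal/mol from its barrier at ωB97M-V/def2-TZVP; taken as it is, the barrier at M06-2X/def2-TZVP misses that at ωB97M-V/def2-TZVP by 1.1 kcal/mol; this step is one of the 170 steps counted.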